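A: Seeing `O=[C:5]=[CH:6][CH2:2][CH:3]=O` beside `C=CC(=O)C=O`, the forecaster thought of a shift of the formyl group from one carbon to another. The forecaster reasoned that the formyl carbon would migrate as an acyl unit sliding over the three-carbon frame.

B: Let me read the drawings before we go on. In the reactant C3 is the aldehyde carbon and is bonded to the methylene carbon C2. C2 is bonded to C6, and C6 is double-bonded to C5, which carries its own oxygen. In the product C3 is bonded to C5.

A: Yes. C2-C3 breaks and C3-C5 forms. C2-C6 rises to a double bond, and C6-C5 drops to a single bond. The reacting atoms C2, C3, C5 and C6 make a ring of four at the saddle point.

B: What look of the saddle point did the forecaster have in mind?

A: The forecaster pictured a four-membered bridging arrangement in which the migrating carbon would sit roughly equidistant from its old and its new partner. It reasoned that both bonds would be long and weak there. It expected the forming contact to be somewhat longer than the breaking one, and it expected the position to be central.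

B: And the height?

A: The forecaster argued that the cyclic geometry and the cost of moving a carbon between two carbons should keep the barrier in the range of thermal acyl shifts on such frames.

B: Now the geometry from the calculation.

A: The saddle point shows C3-C5 at 1.96 Å and C2-C3 at 2.02 Å at the transition state. The guess that the forming contact would be longer than the breaking one does not hold.

B: How far has each bond changed there? Please define your terms.

A: Here by bond order is meant the Wiberg bond order in the IAO basis, by charge the IAO charge, at B3LYP-D3(BJ)/def2-SVP on the data set's geometries. The calculation gives C3-C5 with a bond order of 0.39 at the transition state and C2-C3 with a bond order of 0.44. On the pair as a whole: on average the two forming and breaking bonds stand at 48% of their change in bond order.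

B: And the two bonds of the frame?

A: The calculation gives C2-C6 with a bond order of 1.24 and C6-C5 with a bond order of 1.22.

B: Then the energies. State the convention.

A: For all of them, barriers are counted from the reactant as the data set optimised it on its own; unless something else is named they are given in electronic energy, in the gas phase, at B3LYP-D3/TZVP. The energies are the RGD1 data set's own, at B3LYP-D3/TZVP; the set assigned the saddle point to this reaction with a trained classifier and reports no path followed from it at a DFT level; bond orders and charges are ours, at B3LYP-D3(BJ)/def2-SVP on the data set's geometries.

B: How high is the climb?

A: The calculation gives a 67.4 kcal/mol barrier in electronic energy at B3LYP-D3/TZVP in the gas phase (above the reactant as the data set optimised it on its own).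

B: And between the two sides?

A: The calculation gives a reaction energy of 1.1 kcal/mol in electronic energy at B3LYP-D3/TZVP in the gas phase (between the molecules of the two sides, each as the data set optimised it on its own). For the way back it gives a 66.3 kcal/mol reverse barrier in electronic energy at B3LYP-D3/TZVP in the gas phase (above the product as the data set optimised it on its own).

B: Take the items one at a time. The position?

A: On the position: the blind forecast that the transition state would be central holds: the saddle point is central.

B: The bond that breaks?

A: On that distance: the blind forecast of 2.05 Å for C2-C3 at the transition state was 0.03 Å too long, which counts as a hit.

B: The new bond?

A: On that distance: the forecast of 2.15 Å for C3-C5 was 0.19 Å too long.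

B: And the barrier?

A: On the barrier: the blind forecast of 36.0 kcal/mol for the barrier in electronic energy at B3LYP-D3/TZVP in the gas phase (above the reactant as the data set optimised it on its own) was 31.4 kcal/mol too low.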